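Begin with the ring of atoms in which the bonds change, and read it off the reaction as drawn: `CC(C)(C)[N+:9](=[CH2:5])[O-:3].N#C/[CH:1]=[CH:2]\C#N>>CC(C)(C)[N:9]1[CH2:5][C@H:1](C#N)[C@H:2](C#N)[O:3]1`. The step drawn here, read from left to right, is a 1,3-dipolar cycloaddition of a nitrone to an alkene. At the saddle point the reacting atoms C5, N9, O3, C2 and C1 form a ring of five atoms, and the transition state is exo. What has to happen between the two sides? Two bonds form, C5-C1 and O3-C2. C5-N9 drops to a single bond, and so does C1-C2.

The saddle point and the minima on both sides were optimised at B3LYP-D3(BJ)/def2-SVP, and every other level you meet today is a single point on those structures. So what is open? How high is the barrier, what does the reaction energy come to, and how far do these numbers differ from level to level?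

Keep one convention in mind: unless something else is named, barriers are counted from the separated molecules and given in electronic energy, in the gas phase, at B3LYP-D3(BJ)/def2-SVP. For the saddle point, the calculation arrives at a barrier of 2.9 kcal/mol above the separated molecules, in electronic energy at B3LYP-D3(BJ)/def2-SVP in the gas phase. For the step as a whole, you have a -24.2 kcal/mol reaction energy between the separate, relaxed molecules of the two sides, in electronic energy at B3LYP-D3(BJ)/def2-SVP in the gas phase.

Now take the single points one name at a time. What do you get at B3LYP/def2-SVP? The calculation has a barrier of 11.0 kcal/mol above the separated molecules, in electronic energy at B3LYP/def2-SVP//B3LYP-D3(BJ)/def2-SVP in the gas phase. The step as a whole comes to a -17.6 kcal/mol reaction energy between the separate, relaxed molecules of the two sides, in electronic energy at B3LYP/def2-SVP//B3LYP-D3(BJ)/def2-SVP in the gas phase. Set against B3LYP-D3(BJ)/def2-SVP, B3LYP/def2-SVP//B3LYP-D3(BJ)/def2-SVP raises the barrier, counted from the separated molecules, by 8.1 kcal/mol; both barriers are in electronic energy in the gas phase.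

Next, stay with one functional across two basis sets, M06-2X/6-31G(d) and then M06-2X/def2-TZVP. The computed values for the first of these are a barrier of 3.1 kcal/mol above the separated molecules, in electronic energy at M06-2X/6-31G(d)//B3LYP-D3(BJ)/def2-SVP in the gas phase and a -34.5 kcal/mol reaction energy between the separate, relaxed molecules of the two sides, in electronic energy at M06-2X/6-31G(d)//B3LYP-D3(BJ)/def2-SVP in the gas phase. Set against B3LYP-D3(BJ)/def2-SVP, M06-2X/6-31G(d)//B3LYP-D3(BJ)/def2-SVP moves the barrier, counted from the separated molecules, by 0.2 kcal/mol: the two values count as about the same; both barriers are in electronic energy in the gas phase. And with the second basis set? You find a barrier of 7.6 kcal/mol above the separated molecules, in electronic energy at M06-2X/def2-TZVP//B3LYP-D3(BJ)/def2-SVP in the gas phase, and for the step as a whole a -28.4 kcal/mol reaction energy between the separate, relaxed molecules of the two sides, in electronic energy at M06-2X/def2-TZVP//B3LYP-D3(BJ)/def2-SVP in the gas phase. Set against B3LYP-D3(BJ)/def2-SVP, M06-2X/def2-TZVP//B3LYP-D3(BJ)/def2-SVP raises the barrier, counted from the separated molecules, by 4.7 kcal/mol; both barriers are in electronic energy in the gas phase.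

Two levels remain, each with a functional of its own. Take PBE0-D3(BJ)/def2-TZVP: the calculation yields a barrier of 4.2 kcal/mol above the separated molecules, in electronic energy at PBE0-D3(BJ)/def2-TZVP//B3LYP-D3(BJ)/def2-SVP in the gas phase, along with a -27.7 kcal/mol reaction energy between the separate, relaxed molecules of the two sides, in electronic energy at PBE0-D3(BJ)/def2-TZVP//B3LYP-D3(BJ)/def2-SVP in the gas phase. Set against B3LYP-D3(BJ)/def2-SVP, PBE0-D3(BJ)/def2-TZVP//B3LYP-D3(BJ)/def2-SVP raises the barrier, counted from the separated molecules, by 1.3 kcal/mol; both barriers are in electronic energy in the gas phase. What about ωB97X-D/6-311+G(d,p)? Here you read a barrier of 6.6 kcal/mol above the separated molecules, in electronic energy at ωB97X-D/6-311+G(d,p)//B3LYP-D3(BJ)/def2-SVP in the gas phase, along with a -28.0 kcal/mol reaction energy between the separate, relaxed molecules of the two sides, in electronic energy at ωB97X-D/6-311+G(d,p)//B3LYP-D3(BJ)/def2-SVP in the gas phase. Set against B3LYP-D3(BJ)/def2-SVP, ωB97X-D/6-311+G(d,p)//B3LYP-D3(BJ)/def2-SVP raises the barrier, counted from the separated molecules, by 3.7 kcal/mol; both barriers are in electronic energy in the gas phase.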